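How high is the barrier of `COC[C@H](C)[c:1]1[n:4][s:6][c:7](=O)[o:3]1>>COC[C@H](C)[C:1]#[N+:4][S-:6].O=[C:7]=[O:3]`, and how much does that number depend on the level of theory?

Start with the bonds, and read them off the drawing. C1-O3 breaks and S6-C7 breaks. C1-N4 rises to a triple bond, and C7-O3 rises to a double bond. The reactant is a ring of five atoms. C1 carries the side chain with its methyl and methoxymethyl groups, and C7 carries the oxygen outside the ring. On the right of the arrow, C7 stands between O3 and that other oxygen in one small molecule, `O=C=O`. C1, N4 and S6 stay on the side chain as a short chain of their own, `COC[C@H](C)[C:1]#[N+:4][S-:6]`, with a formal positive charge on N4 and a formal negative charge on S6.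

As drawn, from left to right, this step is a loss of carbon dioxide from a 1,3,4-oxathiazol-2-one to a nitrile sulfide.

That gives us three open questions. How high does the saddle point lie above the reactant? Where do the products lie relative to the reactant? And how much does each of these numbers change from one level to another?

The saddle point and the minima on both sides were optimised at B3LYP-D3(BJ)/def2-SVP. Every other level that we take up is a single point on those geometries.

One convention comes in here: unless something else is named, an energy here is an electronic energy at B3LYP-D3(BJ)/def2-SVP in the gas phase, and a barrier is counted from the reactant at its lowest located minimum. For the saddle point, the calculation gives a barrier of 32.2 kcal/mol in electronic energy above the reactant at its lowest located minimum at B3LYP-D3(BJ)/def2-SVP in the gas phase. Between `COC[C@H](C)c1nsc(=O)o1` and its two products lies a 15.8 kcal/mol reaction energy in electronic energy between the separate, relaxed molecules of the two sides at B3LYP-D3(BJ)/def2-SVP in the gas phase.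

Now go through the other levels one at a time, and begin with the one closest in name. Here the saddle point stands at a barrier of 31.4 kcal/mol in electronic energy above the reactant at its lowest located minimum at B3LYP/def2-SVP//B3LYP-D3(BJ)/def2-SVP in the gas phase. The two sides of the step are separated by a 9.7 kcal/mol reaction energy in electronic energy between the separate, relaxed molecules of the two sides at B3LYP/def2-SVP//B3LYP-D3(BJ)/def2-SVP in the gas phase. What does the dispersion term do to the barrier on its own? At B3LYP-D3(BJ)/def2-SVP, in electronic energy, the D3(BJ) dispersion term moves the barrier, counted from the reactant at its lowest located minimum, by 0.8 kcal/mol, which counts as about the same.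

Then we turn to another single point. On the same structures, the calculation arrives at a barrier of 38.6 kcal/mol in electronic energy above the reactant at its lowest located minimum at PBE0-D3(BJ)/def2-TZVP//B3LYP-D3(BJ)/def2-SVP in the gas phase. For the two sides, this single point has a 21.6 kcal/mol reaction energy in electronic energy between the separate, relaxed molecules of the two sides at PBE0-D3(BJ)/def2-TZVP//B3LYP-D3(BJ)/def2-SVP in the gas phase. What is the shift against the geometry's own level? In electronic energy in the gas phase, the change from B3LYP-D3(BJ)/def2-SVP to PBE0-D3(BJ)/def2-TZVP//B3LYP-D3(BJ)/def2-SVP raises the barrier, counted from the reactant at its lowest located minimum, by 6.4 kcal/mol.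

One more single point remains. On the saddle point it yields a barrier of 38.4 kcal/mol in electronic energy above the reactant at its lowest located minimum at ωB97X-D/def2-TZVP//B3LYP-D3(BJ)/def2-SVP in the gas phase. For the two sides, there is a 17.2 kcal/mol reaction energy in electronic energy between the separate, relaxed molecules of the two sides at ωB97X-D/def2-TZVP//B3LYP-D3(BJ)/def2-SVP in the gas phase. The same question about the shift remains for this level. In electronic energy in the gas phase, the change from B3LYP-D3(BJ)/def2-SVP to ωB97X-D/def2-TZVP//B3LYP-D3(BJ)/def2-SVP raises the barrier, counted from the reactant at its lowest located minimum, by 6.2 kcal/mol.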